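What sits where, as drawn. In `CC[c:7]1o[cH:5][cH:9][cH:6]1`, C7 carries the ethyl group and is bonded to the ring oxygen and to C6. C5 is the other carbon bonded to the ring oxygen; it carries one hydrogen and no substituent, and its ring neighbour is C9. C6 and C9 carry one hydrogen each. The ring has five atoms, and its drawn double bonds run between C5 and C9 and between C6 and C7.

The partner, `C=C[CH:4]=[O:3]`, is acrolein. C4 is the aldehyde carbon, with one hydrogen and a vinyl group on it, and O3 is the aldehyde oxygen. The vinyl group stands next to a reacting atom and takes no part in the bond changes.

Two bonds form in this step, and none breaks. C5-C4 forms, joining the unsubstituted ring end to the aldehyde carbon. C7-O3 forms, joining the ethyl-bearing ring end to the aldehyde oxygen. C4-O3 drops to a single bond. C5-C9 drops to a single bond, and so does C6-C7. C9-C6 rises to a double bond. Counting C5, C4, O3, C7, C6 and C9, the reacting atoms make a ring of six atoms, and the approach taken here is endo.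

The product is `C=C[C@@H:4]1[O:3][C@:7]2(CC)[CH:6]=[CH:9][C@H:5]1O2`, a bicycle with C5 and C7 as its bridgeheads. Three bridges link them: the former ring oxygen, the pair C6 and C9, and the pair C4 and O3. The bicycle holds one six-membered ring and two five-membered rings. The ethyl group ends up on bridgehead C7, which carries no hydrogen and is bonded to two oxygens. The vinyl group ends up on C4, next to bridgehead C5, and C4 keeps its hydrogen.

For this reaction's class there is a card, counted over 33 reactions that we computed ourselves; as drawn, each is a hetero-Diels-Alder reaction of a diene with a heterodienophile, and each has a path that joins its two ends; all of them are computed here along the path that takes the endo approach, and pair a furan with an aliphatic aldehyde. Energies are electronic energies at ωB97M-V/def2-TZVP//B3LYP-D3(BJ)/def2-SVP in the gas phase; a barrier counts from the separated molecules. The card's median barrier is 26.1 kcal/mol, and eight of ten of its barriers lie between 14.3 kcal/mol and 28.6 kcal/mol. With each member left out in turn, the median of the others misses its barrier by 4.6 kcal/mol on the mean and comes within two kcal/mol for 42% of them. The card's estimate for this reaction, made without it, comes to 26.3 kcal/mol. The barrier from the calculation itself is 23.2 kcal/mol. This barrier lies inside the span in which eight of ten of the card's barriers lie. The estimate missed by 3.1 kcal/mol, too high; that is smaller than the card's mean error of 4.6 kcal/mol. At the saddle point, for C5-C4 the card's middle eight tenths run from 1.83 Å to 1.95 Å, the card's estimate is 1.87 Å, the calculated length 1.90 Å; for C7-O3 the card's middle eight tenths run from 1.90 Å to 2.07 Å, the card's estimate is 1.98 Å, the calculated length 1.95 Å. By how far its bonds have changed, this is a central transition state.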